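Seeing `c1ccc([N+:4](=[CH2:5])[O-:3])cc1.FC(F)[C:8]#[CH:7]>>FC(F)[C:8]1=[CH:7][O:3][N:4](c2ccccc2)[CH2:5]1`, the forecaster mistakenly thought that the methylene end at C5 should be a rather nucleophilic terminus, whereas in a nitrone the nucleophilic end is the oxygen. The step drawn here, read from left to right, is a 1,3-dipolar cycloaddition of a nitrone to an alkyne. Partner A is `[CH2:5]=[N+:4]([O-:3])c1ccccc1`, which bears O3, N4 and C5, and partner B is `[CH:7]#[C:8]C(F)F`, which bears C7 and C8.

Reading the drawing: N4 carries the phenyl group and the formal plus charge, O3 carries the formal minus charge, and C5 is a methylene end joined to N4 by a double bond. In partner B, C8 bears the difluoromethyl group and C7 is the terminal carbon with its hydrogen. Two bonds form, C5-C8 and O3-C7, while C5-N4 drops to a single bond and C8-C7 drops to a double bond. The product carries a five-membered ring, with the phenyl group on nitrogen and the difluoromethyl group on a ring carbon.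

The forecaster reasoned that partner B should be electron-poor because of the difluoromethyl group. It reasoned that the filled orbital of the nitrone would then meet the empty orbital of the alkyne. The forecaster concluded that the transition state should be concerted but noticeably asynchronous, with the carbon-carbon bond more advanced than the carbon-oxygen bond. It expected the carbon-carbon distance there to be the shorter of the two. For the barrier, the forecaster assumed that the phenyl group on N4 would raise it slightly. The forecaster judged that the difluoromethyl group should activate the alkyne only somewhat, and that alkynes should react sluggishly with nitrones because of their greater distortion energy. The forecaster argued that a gas-phase free energy should also carry a large entropic penalty for a bimolecular step. The forecaster pictured a transition state that would sit in the central region of the path for a moderately exergonic step.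

Now the calculation, taken in the order I want to remember it. Unless something else is named, an energy here is a free energy (harmonic, 1 atm) at ωB97M-V/def2-TZVP on geometries from B3LYP-D3(BJ)/def2-SVP in the gas phase and a barrier is counted from the separated molecules. For the step as a whole, the balance is a -42.1 kcal/mol reaction energy in free energy (harmonic, 1 atm) between the separate, relaxed molecules of the two sides at ωB97M-V/def2-TZVP//B3LYP-D3(BJ)/def2-SVP in the gas phase. How high is the pass on the way there? The calculation puts it at a barrier of 19.3 kcal/mol in free energy (harmonic, 1 atm) above the separated molecules at ωB97M-V/def2-TZVP//B3LYP-D3(BJ)/def2-SVP in the gas phase. The blind forecast of 25.0 kcal/mol for the barrier in free energy (harmonic, 1 atm) above the separated molecules at ωB97M-V/def2-TZVP//B3LYP-D3(BJ)/def2-SVP in the gas phase proved 5.7 kcal/mol too high.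

The path has a single stage, and its saddle point has a single imaginary frequency of 346i cm-1. Now the geometry there, one forming bond at a time. The optimised structure has C5-C8 at 2.26 Å at the transition state, to set beside C5-C8 at 1.51 Å at the product end of the path. The blind forecast of 2.20 Å for C5-C8 at the transition state proved 0.06 Å too short, which counts as a hit. At the oxygen end the corresponding pair is O3-C7 at 2.12 Å and O3-C7 at 1.35 Å at the product end of the path. The blind forecast of 2.40 Å for O3-C7 at the transition state proved 0.28 Å too long. The guess that the carbon-carbon distance would be the shorter of the two does not hold.

What do the partners pay to get into that shape? The electronic distortion energy of partner A at B3LYP-D3(BJ)/def2-SVP in the gas phase, 7.8 kcal/mol, and that of partner B, 8.7 kcal/mol, are about the same. Next comes an electronic interaction energy of -15.0 kcal/mol between the two distorted partners at the transition state at B3LYP-D3(BJ)/def2-SVP in the gas phase. On the orbital side, the gap from the HOMO of partner A to the LUMO of partner B at B3LYP-D3(BJ)/def2-SVP, 6.0 eV, is smaller than the gap from the HOMO of partner B to the LUMO of partner A at B3LYP-D3(BJ)/def2-SVP, 6.9 eV. Charges and bond orders come next, and the bond orders are of Wiberg's kind, in the IAO basis and the charges are IAO charges, at B3LYP-D3(BJ)/def2-SVP. At the saddle point, partner A has given up 0.08 e of charge at the transition state, and partner B has taken up 0.08 e of charge at the transition state.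

How far have the bonds come? The two forming bonds show a C5-C8 bond order of 0.29 at the transition state and an O3-C7 bond order of 0.30. The bonds already present in the drawing stand at a C5-N4 bond order of 1.41, a C8-C7 bond order of 2.52 and an N4-O3 bond order of 1.23. In terms of progress, C5-C8 has made 29% of its change in bond order, and O3-C7 has made 27% of its change in bond order. On average the two forming bonds stand at 28% of their change in bond order, with a synchronicity of 0.97 at the transition state. That is more synchronous than the forecaster expected. On where the saddle point stands along the path, the blind forecast that the transition state would be central does not hold: the transition state is early.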